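In `C[C:3](=[O:4])/[CH:2]=[C:6](/c1ccc(F)cc1)[CH3:7]>>C/[C:3]([OH:4])=[CH:2]/[C:6](c1ccc(F)cc1)=[CH2:7]`, H7-O4 forms. H7-C7 breaks.

As drawn, from left to right, this step is a [1,5] sigmatropic shift of hydrogen from a methyl group, cis to the carbonyl group, to the oxygen of an enone or enal, giving a dienol.

What is the molecule on the left? It is an enone, with O4 on the carbonyl carbon C3 and with C2 as the carbon between C3 and C6. The methyl carbon that holds H7 is C7, attached to C6.

What is the molecule on the right? It is a dienol, and it is an isomer of the enone. O4 now belongs to a hydroxyl group, and its hydrogen is H7. C7 has become a methylene end.

Which bonds between heavy atoms differ in the drawing? C3-O4 drops to a single bond. C2-C3 rises to a double bond. C6-C2 drops to a single bond. C7-C6 rises to a double bond.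

What sits at the reacting atoms? C6 carries a para-fluorophenyl group. C3 carries a methyl group of its own, a separate one from C7. C2 carries one hydrogen. C7 has three hydrogens on the reactant side, H7 among them, and two on the product side. O4 has none on the reactant side and one on the product side.

Throughout this class one molecule becomes another; a single level serves throughout, B3LYP-D3(BJ)/def2-SVP in the gas phase, for geometries and harmonic frequencies too; both reaction energies are differences between the reactant and the product, each at its lowest located minimum, product side less reactant side; 298.15 K, every species an ideal gas at 1 atm. This step has an electronic reaction energy of 10.1 kcal/mol; in free energy it stands at 11.2 kcal/mol: a correction of +1.1 kcal/mol. The entropy term alone comes to +0.9 kcal/mol: as many molecules leave as entered, and what changes is mostly vibration; the rest of the correction, +0.2 kcal/mol, is zero-point energy and thermal enthalpy. Whatever the class, over 14,077 computed steps in which one molecule becomes another, the largest with 26 non-hydrogen atoms, the middle one of the corrections is 0.0 kcal/mol; four in five stay between -1.7 kcal/mol and +2.8 kcal/mol; for any such step of a class not counted here the electronic reaction energy stands as the estimate; margin 2.8 kcal/mol. Set apart as this class, 153 counted steps show a median correction of +1.3 kcal/mol, with +0.9 kcal/mol to +1.9 kcal/mol for four in five; this step's own correction lies inside that range. For a further step of the class: add 1.3 kcal/mol to its electronic reaction energy to obtain the one in free energy; margin 0.6 kcal/mol (how far that range reaches from its median); neither margin says how accurate a reaction energy is at this level: each measures the spread of the correction. This step by the coarser rule: 10.1 kcal/mol unchanged, against 11.2 kcal/mol from the calculation, a gap of 1.1 kcal/mol, inside that rule's margin of 2.8 kcal/mol. The class's rule on this step: 10.1 kcal/mol plus 1.3 kcal/mol gives 11.4 kcal/mol, 0.2 kcal/mol from the computed 11.2 kcal/mol, inside the class's margin of 0.6 kcal/mol; on this step the class's rule is the closer of the two.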